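The ethyl member: `CC/[CH:8]=[N+:1](/C)[O-:6].FC[C:9]#[CH:5]>>CC[C@@H:8]1[N:1](C)[O:6][C:9](CF)=[CH:5]1`

The vinyl member: `C=C/[CH:8]=[N+:1](/C)[O-:6].FC[C:9]#[CH:5]>>C=C[C@H:8]1[N:1](C)[O:6][C:9](CF)=[CH:5]1`

The two reactions shown share their class: either one, taken from left to right as drawn, is a 1,3-dipolar cycloaddition of a nitrone to an alkyne.

In the ethyl member and the vinyl member alike, the alkyne on the left-hand side is the same molecule: C5 is its terminal carbon and bears hydrogen, C9 bears the fluoromethyl group, and C5-C9 is a triple bond. Its partner on the left-hand side of each reaction is a nitrone: C8 is doubly bonded to N1, N1 carries a methyl group, a positive formal charge and O6, and O6 carries a negative formal charge. The right-hand side of each reaction is a single neutral molecule with a five-membered ring, in the sequence C8, N1, O6, C9, C5. Two new bonds stand there, C8-C5 and O6-C9, and they close that ring. The C8-N1 double bond drops to a single bond, C5-C9 is now a double bond, and the formal charges on N1 and O6 are gone. The one group that is changed sits directly on C8, an atom whose bonds change: an ethyl group in the ethyl member, a vinyl group in the vinyl member. On the left-hand side C8 is the nitrone carbon; on the right-hand side it is the ring carbon that holds the new bond to C5.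

A reaction energy is, for both members, the difference between the separate, relaxed molecules of the two sides, left-hand side subtracted from right-hand side; a difference of 1.0 kcal/mol or less is too close to call; above that, the lower reaction energy is the more negative or less positive one; the four numbers rest on the structures optimised at B3LYP-D3(BJ)/def2-SVP; neither the kind of energy nor the medium changes: each number is an electronic reaction energy in the gas phase. For the reaction energy at B3LYP/def2-SVP the calculation returns -45.6 kcal/mol for the ethyl member and -39.3 kcal/mol for the vinyl member, so that the ethyl member lies 6.3 kcal/mol lower. The reaction energies at B3LYP-D3(BJ)/def2-SVP are -51.5 kcal/mol (the ethyl member) and -44.9 kcal/mol (the vinyl member), so that the ethyl member lies 6.6 kcal/mol lower. The vinyl member's reaction energy less the ethyl member's equals the energy of an exchange on paper, in which the vinyl member's reaction runs forwards and the ethyl member's backwards. On going from B3LYP/def2-SVP to B3LYP-D3(BJ)/def2-SVP the reaction energy of the ethyl member shifts by -5.9 kcal/mol, the one of the vinyl member by -5.6 kcal/mol; the difference reads +6.3 kcal/mol at B3LYP/def2-SVP and +6.6 kcal/mol at B3LYP-D3(BJ)/def2-SVP and so changes by 0.3 kcal/mol. In this class, where 301 pairs of 307 reactions are counted, one reaction energy shifts by 6.6 kcal/mol and a pair's difference by 0.6 kcal/mol (median sizes); in eight pairs out of ten the difference changes by 1.3 kcal/mol at most; for the 211 pairs that can be ranked at B3LYP/def2-SVP, the ranking at B3LYP-D3(BJ)/def2-SVP is the same in 178, reversed in none and too close to call in 33; this pair is part of that count. On a further pair from this class, the difference at B3LYP/def2-SVP is kept as the estimate at B3LYP-D3(BJ)/def2-SVP, with 1.3 kcal/mol either way covering eight cases out of ten; the ranking is kept in 178 of 211 ranked pairs; one reaction energy alone shifts by 6.6 kcal/mol in the median, at least double the 0.6 kcal/mol of a difference; the counts compare one setting with the other and give no verdict on either level. The rule, applied to this pair, misses by 0.3 kcal/mol, within the 1.3 kcal/mol allowed; at B3LYP/def2-SVP as at B3LYP-D3(BJ)/def2-SVP, the lower reaction energy belongs to the ethyl member.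

How often such an estimate holds was counted on some computed cases of the class; for further cases it may hold less often.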